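`[CH:6]#[N+:9][CH2-:8].COC(C[C:5]#[CH:1])OC>>COC(C[C:5]1=[CH:1][CH2:8][N:9]=[CH:6]1)OC`

`[CH:6]#[N+:9][CH2-:8].c1ccc(CC[C:5]#[CH:1])cc1>>c1ccc(CC[C:5]2=[CH:1][CH2:8][N:9]=[CH:6]2)cc1`

Read from left to right, both reactions drawn here are of one class: each is a 1,3-dipolar cycloaddition of a nitrile ylide to an alkyne.

One group separates the two drawings: the dimethoxymethyl member carries a carbon with two methoxy groups and one hydrogen, and the benzyl member carries in that spot a methylene with a phenyl ring. Everything else is shared. In the nitrile ylide, C6 bears one hydrogen and a triple bond to N9, the positively charged nitrogen, and N9 is joined to C8, a methylene carbon with the negative charge. The alkyne ends in C1, which bears one hydrogen, and its triple bond runs to C5, which holds the side chain. In both reactions two bonds form: C6-C5 and C8-C1. No bond breaks as drawn. C5-C1 is a triple bond in the alkyne and a double bond in the product. The side chain starts with a methylene on C5, and the changed group stands on that methylene, so it sits one carbon away from a reacting atom. Each product is a five-membered ring with one nitrogen and two double bonds. In it, C8 is the ring methylene, the other double bond runs between carbon and nitrogen, and the side chain stays on C5.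

All barriers here are electronic energies from one level, B3LYP-D3(BJ)/def2-SVP; the energies in both media rest on the geometries optimised in the gas phase; two barriers that lie 1.0 kcal/mol or less apart count as too close to call; a barrier means, for both members, the height above the separated molecules.

The dimethoxymethyl member comes to a barrier of 7.0 kcal/mol in the gas phase, the benzyl member to one of 5.4 kcal/mol; the gap is 1.6 kcal/mol, and the lower barrier is the benzyl member's.

In a conductor-like polarizable continuum model of acetonitrile, the dimethoxymethyl member has a barrier of 9.2 kcal/mol and the benzyl member one of 8.7 kcal/mol; with 0.5 kcal/mol between the two, the barriers are too close to call.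

Going from the gas phase to the conductor-like model of acetonitrile, the barrier of the dimethoxymethyl member moves by +2.2 kcal/mol, that of the benzyl member by +3.3 kcal/mol; the gap, the benzyl member's barrier less the dimethoxymethyl member's, goes from -1.6 kcal/mol to -0.5 kcal/mol: a move of 1.1 kcal/mol.

Taking the counted pairs of the class together, 136 pairs of 153 reactions, barriers move by 1.8 kcal/mol in the median, gaps by 0.5 kcal/mol, each taken without its sign; in eight of ten pairs the gap moves by 0.9 kcal/mol at most; among the 99 pairs with a called gap in the gas phase the order is the same in the conductor-like model of acetonitrile for 89, the other way round for none and too close to call for 10; this pair is among those counted.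

For a further pair of this class, the gap in the gas phase carries over to the conductor-like model of acetonitrile as it is, within 0.9 kcal/mol in eight cases of ten; against a gap's 0.5 kcal/mol, a barrier's own median move is 1.8 kcal/mol: twice as much or more; what is counted is how the change of medium carries through a pair, not the error of the continuum model.

This pair's own move of the gap, 1.1 kcal/mol, lies beyond the 0.9 kcal/mol of eight in ten; the benzyl member has the lower barrier in the gas phase; in the conductor-like model of acetonitrile the two are too close to call.

How often such an estimate holds was counted on some computed cases of the class; for further cases it may hold less often.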